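`C=C[C:1]#[N+:5][O-:9].CC[C:8](C(F)(F)F)=[O:2]`

Two bonds have to be made: C1-O2 and O9-C8. I start by placing those atoms. C1 is the carbon that bears the vinyl group, and it is triple-bonded to N5. N5 carries O9. C8 is the carbonyl carbon, double-bonded to O2, and it bears an ethyl group and a trifluoromethyl group. Here is the step as drawn: `C=C[C:1]#[N+:5][O-:9].CC[C:8](C(F)(F)F)=[O:2]>>C=C[C:1]1=[N:5][O:9][C@@:8](CC)(C(F)(F)F)[O:2]1`. As drawn, from left to right, this step is a 1,3-dipolar cycloaddition of a nitrile oxide to a carbonyl group.

Now I read the two sides against each other. In the drawing, C1-N5 goes from a triple to a double bond. O2-C8 drops to a single bond. The formal charges on N5 and O9 are gone in the product. The product has a ring of five atoms as drawn: C1, N5, O9, C8 and O2. At the saddle point, the reacting atoms form a ring of five atoms.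

That saddle point and the minima on both sides were optimised at B3LYP-D3(BJ)/def2-SVP. Every other level here is a single point on those structures. Here the level is B3LYP-D3(BJ)/def2-SVP in the gas phase, energies are told in electronic energy and a barrier is measured from the separated molecules, save where something else is named. I have three questions. What does each change of level do to this barrier? How high is the barrier at each level? What is the reaction energy at each one?

I take the shifts one at a time. Going from B3LYP-D3(BJ)/def2-SVP to M06-2X/6-31G(d)//B3LYP-D3(BJ)/def2-SVP, in electronic energy in the gas phase, raises the barrier, counted from the separated molecules, by 1.1 kcal/mol. Now the second single point. Going from B3LYP-D3(BJ)/def2-SVP to PBE0-D3(BJ)/def2-TZVP//B3LYP-D3(BJ)/def2-SVP, in electronic energy in the gas phase, raises the barrier, counted from the separated molecules, by 3.7 kcal/mol. One single point remains. Going from B3LYP-D3(BJ)/def2-SVP to ωB97M-V/def2-TZVP//B3LYP-D3(BJ)/def2-SVP, in electronic energy in the gas phase, raises the barrier, counted from the separated molecules, by 2.2 kcal/mol.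

Next come the barriers themselves, in the same order of levels. I begin at the geometry's own level, with a barrier of 5.9 kcal/mol in electronic energy above the separated molecules at B3LYP-D3(BJ)/def2-SVP in the gas phase. The first single point gives a barrier of 7.0 kcal/mol in electronic energy above the separated molecules at M06-2X/6-31G(d)//B3LYP-D3(BJ)/def2-SVP in the gas phase. The second gives a barrier of 9.6 kcal/mol in electronic energy above the separated molecules at PBE0-D3(BJ)/def2-TZVP//B3LYP-D3(BJ)/def2-SVP in the gas phase. The third gives a barrier of 8.1 kcal/mol in electronic energy above the separated molecules at ωB97M-V/def2-TZVP//B3LYP-D3(BJ)/def2-SVP in the gas phase.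

Now I turn to the far end of the step and keep the same order. I begin with a reaction energy that comes to -37.1 kcal/mol in electronic energy between the separate, relaxed molecules of the two sides at B3LYP-D3(BJ)/def2-SVP in the gas phase. Next I write down a reaction energy that comes to -49.4 kcal/mol in electronic energy between the separate, relaxed molecules of the two sides at M06-2X/6-31G(d)//B3LYP-D3(BJ)/def2-SVP in the gas phase. Then I note a reaction energy that comes to -39.6 kcal/mol in electronic energy between the separate, relaxed molecules of the two sides at PBE0-D3(BJ)/def2-TZVP//B3LYP-D3(BJ)/def2-SVP in the gas phase. I close with a reaction energy that comes to -44.4 kcal/mol in electronic energy between the separate, relaxed molecules of the two sides at ωB97M-V/def2-TZVP//B3LYP-D3(BJ)/def2-SVP in the gas phase.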